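A: For `C[N+:8](=[CH2:2])[N-:6]C(=O)C(F)(F)F.N#CC[C:1]#[CH:7]>>C[N:8]1[CH2:2][C:1](CC#N)=[CH:7][N:6]1C(=O)C(F)(F)F`, how high is the barrier, and how far does that number differ from one level of theory to another?

B: Start with the bonds. C2-C1 forms and N6-C7 forms, and no bond breaks outright as drawn. C2-N8 drops to a single bond. C1-C7, drawn triple in the alkyne, is drawn double in the product. Now look at the atoms involved. C2 is the methylene carbon on the cationic nitrogen N8, which also bears a methyl group. N6 is the anionic nitrogen and carries the trifluoroacetyl group. C1 is the alkyne carbon with the cyanomethyl group, and C7 is the terminal alkyne carbon. The product as drawn has a five-membered ring with its two nitrogens adjacent.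

As drawn, from left to right, this step is a 1,3-dipolar cycloaddition of an azomethine imine to an alkyne.

The saddle point and the minima on both sides were optimised at B3LYP-D3(BJ)/def2-SVP, and every other level here is a single point on those structures. What is the barrier at the level of the optimisation, what is the reaction energy there, and what do the other levels give?

The setting, unless another is named: electronic energy, B3LYP-D3(BJ)/def2-SVP, the gas phase, with a barrier measured from the separated molecules. The step has a 5.4 kcal/mol barrier above the separated molecules, in electronic energy at B3LYP-D3(BJ)/def2-SVP in the gas phase. For the whole step, the calculation places a reaction energy of -62.9 kcal/mol between the separate, relaxed molecules of the two sides, in electronic energy at B3LYP-D3(BJ)/def2-SVP in the gas phase.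

Begin the single points with B3LYP/def2-SVP, which has the same basis set as the optimisation. Here the step has a 13.6 kcal/mol barrier above the separated molecules, in electronic energy at B3LYP/def2-SVP//B3LYP-D3(BJ)/def2-SVP in the gas phase. Its overall balance is a reaction energy of -55.5 kcal/mol between the separate, relaxed molecules of the two sides, in electronic energy at B3LYP/def2-SVP//B3LYP-D3(BJ)/def2-SVP in the gas phase. From B3LYP-D3(BJ)/def2-SVP to B3LYP/def2-SVP//B3LYP-D3(BJ)/def2-SVP the barrier, counted from the separated molecules, rises by 8.2 kcal/mol; both barriers are in electronic energy in the gas phase.

Next come two single points that differ in their basis set alone. Take M06-2X/6-31G(d). The saddle point now stands at an 8.2 kcal/mol barrier above the separated molecules, in electronic energy at M06-2X/6-31G(d)//B3LYP-D3(BJ)/def2-SVP in the gas phase. The overall balance is a reaction energy of -64.6 kcal/mol between the separate, relaxed molecules of the two sides, in electronic energy at M06-2X/6-31G(d)//B3LYP-D3(BJ)/def2-SVP in the gas phase. From B3LYP-D3(BJ)/def2-SVP to M06-2X/6-31G(d)//B3LYP-D3(BJ)/def2-SVP the barrier, counted from the separated molecules, rises by 2.8 kcal/mol; both barriers are in electronic energy in the gas phase.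

Now take M06-2X/6-311+G(d,p). The calculation has a 10.3 kcal/mol barrier above the separated molecules, in electronic energy at M06-2X/6-311+G(d,p)//B3LYP-D3(BJ)/def2-SVP in the gas phase. For the whole step there is a reaction energy of -58.5 kcal/mol between the separate, relaxed molecules of the two sides, in electronic energy at M06-2X/6-311+G(d,p)//B3LYP-D3(BJ)/def2-SVP in the gas phase. From B3LYP-D3(BJ)/def2-SVP to M06-2X/6-311+G(d,p)//B3LYP-D3(BJ)/def2-SVP the barrier, counted from the separated molecules, rises by 4.9 kcal/mol; both barriers are in electronic energy in the gas phase.

One level remains, ωB97X-D/6-311+G(d,p). The step here has an 11.1 kcal/mol barrier above the separated molecules, in electronic energy at ωB97X-D/6-311+G(d,p)//B3LYP-D3(BJ)/def2-SVP in the gas phase. Its overall balance comes to a reaction energy of -61.0 kcal/mol between the separate, relaxed molecules of the two sides, in electronic energy at ωB97X-D/6-311+G(d,p)//B3LYP-D3(BJ)/def2-SVP in the gas phase. From B3LYP-D3(BJ)/def2-SVP to ωB97X-D/6-311+G(d,p)//B3LYP-D3(BJ)/def2-SVP the barrier, counted from the separated molecules, rises by 5.7 kcal/mol; both barriers are in electronic energy in the gas phase.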